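The forecaster could see the drawn structures, the list of bonds that change, and the method that was to be used. It could see no energy, no length and no bond order from the calculation. The starting material is `N#CC/C=[C:7]1\[CH2:6][C:5](=O)[O:2]1`, a four-membered ring made of O2, C5, C6 and C7. C5 carries a carbonyl oxygen outside the ring, and C7 carries a double bond outside the ring that runs on to a methylene group and a cyano group. The ring comes apart into `N#CCC=[C:7]=[O:2]` and `O=[C:5]=[CH2:6]`. C6-C7 breaks and C5-O2 breaks. C6-C5 rises to a double bond, and O2-C7 rises to a double bond as well.

The forecaster reasoned that a ring opening of this type would avoid an even, symmetric path. It thought that C5-O2 was the weaker and more polar of the two breaking bonds, and it reasoned that the carbonyl group on C5 would help this bond to go. At the saddle point it expected C5-O2 to be stretched a long way, while it expected C6-C7 to be only partly stretched. On the energy, the forecaster argued that two cumulated products would not repay what the ring bonds cost, so it expected an uphill reaction with a barrier above that cost. The forecaster judged that rings of this sort should come apart only on strong heating. The forecaster concluded that the transition state would be late, because it expected uphill products and largely broken bonds at the saddle.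

Now to the optimised structures, beginning with the carbon-carbon bond. The ring starts with C6-C7 measuring 1.51 Å at the reactant end of the path, and the saddle point has C6-C7 measuring 1.73 Å at the transition state. For this distance, the forecast of 1.95 Å for C6-C7 is 0.22 Å longer than the calculated value. The carbon-oxygen bond comes next: the calculation finds C5-O2 measuring 1.40 Å at the reactant end of the path and then C5-O2 measuring 2.37 Å at the transition state. The forecast of 2.20 Å for C5-O2 is 0.17 Å shorter than the calculated value.

Lengths say only so much about how much bonding is left, and bond orders say it directly. A word on definitions: the bond orders are of Wiberg's kind, in the IAO basis and the charges are IAO charges, at B3LYP-D3(BJ)/def2-SVP. At the saddle point, the bond order of C6-C7 at the transition state, 0.64, is larger than that of C5-O2, 0.13. Counted as progress, C6-C7 has made 36% of its change in bond order at the transition state, whereas C5-O2 has made 87% of its change in bond order. The two bonds that stay in the fragments appear as C6-C5 with a bond order of 1.26 and O2-C7 with a bond order of 1.51. The two breaking bonds have made 61% of their change in bond order on average. As to where the saddle point sits along the way, the blind forecast that the transition state would be late holds: this is a late transition state.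

What remains is the height of the climb. By way of convention, energies are given in electronic energy at PBE0-D3(BJ)/def2-TZVP//B3LYP-D3(BJ)/def2-SVP in the gas phase, unless something else is named, and a barrier is counted from the reactant at its lowest located minimum. The computed path leads over a barrier of 48.7 kcal/mol in electronic energy above the reactant at its lowest located minimum at PBE0-D3(BJ)/def2-TZVP//B3LYP-D3(BJ)/def2-SVP in the gas phase. On that figure, the blind forecast of 49.0 kcal/mol for the barrier in electronic energy above the reactant at its lowest located minimum at PBE0-D3(BJ)/def2-TZVP//B3LYP-D3(BJ)/def2-SVP in the gas phase lies 0.3 kcal/mol over the calculated value and counts as a hit.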